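`O=[N+]([O-])c1ccc(/[CH:5]=[CH:7]/[O:3][CH2:6][C:1]#[CH:9])cc1`

Notes on the step, from the drawing. As drawn, C5 carries the para-nitrophenyl ring and one hydrogen, and its neighbour C7 carries O3 and one hydrogen. O3 is bonded to the methylene carbon C6, and C6 carries the alkyne carbon C1, whose partner C9 bears one hydrogen. The whole reaction: `O=[N+]([O-])c1ccc(/[CH:5]=[CH:7]/[O:3][CH2:6][C:1]#[CH:9])cc1>>O=[N+]([O-])c1ccc([C@H:5]([CH:9]=[C:1]=[CH2:6])[CH:7]=[O:3])cc1`. As drawn, from left to right, this step is a propargyl Claisen-type [3,3]-sigmatropic rearrangement to an allene.

So the reactant is an enol ether on one side of O3 and a propargyl ether on the other. The C5-C7 double bond is drawn trans, with the aryl ring and O3 on opposite carbons. C6 stands between O3 and the triple bond. The reacting atoms are the chain C5, C7, O3, C6, C1, C9, and at the saddle point they form a ring of six atoms. The nitro group and the aromatic ring stay as drawn, and every hydrogen stays on its carbon.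

One bond forms and one breaks. C5-C9 forms, a new carbon-carbon bond joining the two ends of the chain. O3-C6 breaks, and the ether link is lost. Four bonds change order along the chain: C7-O3 rises to a double bond, C5-C7 drops to a single bond, C6-C1 rises to a double bond, and C1-C9 drops from a triple to a double bond.

New in the product: an aldehyde group at C7, and an allene whose end C6 is now a methylene terminus. C5 bears hydrogen, the aryl ring, the aldehyde carbon and the allene carbon C9, four different groups, and the product is drawn as one enantiomer.

Gas phase, electronic energies, barriers from the reactant at its lowest located minimum; the geometries come from B3LYP-D3(BJ)/def2-SVP. This step's barrier reads 27.6 kcal/mol at B3LYP-D3(BJ)/def2-SVP and 31.8 kcal/mol at ωB97M-V/def2-TZVP, a move by +4.2 kcal/mol. That move has a median of +4.7 kcal/mol in its class (112 steps computed alike) and runs from +4.0 kcal/mol to +6.5 kcal/mol in eight of ten: this step lies inside that span. Add the class's median to a barrier at B3LYP-D3(BJ)/def2-SVP: in eight of ten or more of these steps the sum lay within 1.8 kcal/mol of the barrier at ωB97M-V/def2-TZVP; on a next step of the class allow for as much. Held against this step: the sum, 32.3 kcal/mol, lies 0.5 kcal/mol from the barrier at ωB97M-V/def2-TZVP, 31.8 kcal/mol: inside the allowance.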